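In `C[C:2](=[O:4])/[CH:1]=[CH:5]\[O:8][C:6](=O)c1ccncc1>>C/[C:2]([O:4][C:6](=O)c1ccncc1)=[CH:1]/[CH:5]=[O:8]`, the bond to make is O4-C6 and the bond to break is O8-C6. In the reactant, C2 carries the methyl group and the ketone oxygen O4, and C5 carries O8, which holds the acyl carbon C6 with its pyridine ring. In the product, O4 holds C6 and O8 is the aldehyde oxygen on C5. Along the chain, C2-C1 rises to a double bond, C1-C5 drops to a single bond, C5-O8 rises to a double bond and O4-C2 drops to a single bond. As drawn, from left to right, this step is a 1,5-shift of an acyl group between the two oxygens of an enol ester of a 1,3-dicarbonyl compound.

One saddle point can be quoted as several barriers, all correct. How high is this one? From which point on the path is the height counted? How far does the number move when the same geometries go to other levels, and when solvent enters?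

For the numbers, the level is ωB97M-V/def2-TZVP//B3LYP-D3(BJ)/def2-SVP in the gas phase and the energies are given in electronic energy, unless something else is named; a barrier is counted from the reactant at its lowest located minimum. For this acyl move, the calculation gives a 19.1 kcal/mol barrier in electronic energy above the reactant at its lowest located minimum at ωB97M-V/def2-TZVP//B3LYP-D3(BJ)/def2-SVP in the gas phase. The minimum at the reactant end of the path is a starting point of its own, and the count from there gives a 15.9 kcal/mol barrier in electronic energy above the minimum at the reactant end of the path at ωB97M-V/def2-TZVP//B3LYP-D3(BJ)/def2-SVP in the gas phase.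

Next come the other levels, side by side: the barrier in electronic energy above the reactant at its lowest located minimum in the gas phase, always with the saddle point and the minima on both sides as optimised at B3LYP-D3(BJ)/def2-SVP, comes to 18.2 kcal/mol at B3LYP-D3(BJ)/def2-SVP, 19.5 kcal/mol at B3LYP/6-31G(d), 18.2 kcal/mol at PBE0-D3(BJ)/def2-SVP, 18.1 kcal/mol at PBE0-D3(BJ)/def2-TZVP and 19.1 kcal/mol at ωB97M-V/def2-TZVP. Now each one against the level that gave the geometries. For the first swap, in electronic energy in the gas phase, the change from B3LYP-D3(BJ)/def2-SVP to B3LYP/6-31G(d)//B3LYP-D3(BJ)/def2-SVP raises the barrier, counted from the reactant at its lowest located minimum, by 1.3 kcal/mol. For the second, in electronic energy in the gas phase, the change from B3LYP-D3(BJ)/def2-SVP to PBE0-D3(BJ)/def2-SVP//B3LYP-D3(BJ)/def2-SVP moves the barrier, counted from the reactant at its lowest located minimum, by 0.0 kcal/mol, which counts as about the same. For the third, in electronic energy in the gas phase, the change from B3LYP-D3(BJ)/def2-SVP to PBE0-D3(BJ)/def2-TZVP//B3LYP-D3(BJ)/def2-SVP moves the barrier, counted from the reactant at its lowest located minimum, by 0.1 kcal/mol, which counts as about the same.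

Two continuum models for each of two solvents come last. For one solvent, going from the gas phase to a conductor-like polarizable continuum model of acetonitrile at B3LYP-D3(BJ)/def2-SVP, in electronic energy, moves the barrier, counted from the reactant at its lowest located minimum, by 0.7 kcal/mol, which counts as about the same, and going from the gas phase to the SMD (solvation model based on density) continuum model of acetonitrile at B3LYP-D3(BJ)/def2-SVP, in electronic energy, lowers the barrier, counted from the reactant at its lowest located minimum, by 1.4 kcal/mol. For the other, going from the gas phase to a conductor-like polarizable continuum model of toluene at B3LYP-D3(BJ)/def2-SVP, in electronic energy, moves the barrier, counted from the reactant at its lowest located minimum, by 0.3 kcal/mol, which counts as about the same, and going from the gas phase to the SMD (solvation model based on density) continuum model of toluene at B3LYP-D3(BJ)/def2-SVP, in electronic energy, moves the barrier, counted from the reactant at its lowest located minimum, by 0.7 kcal/mol, which counts as about the same.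

Over the saddle point the path leads to the product, `C/C(=C/C=O)OC(=O)c1ccncc1`. The step has a -0.3 kcal/mol reaction energy in electronic energy between the minima at the two ends of the path at B3LYP-D3(BJ)/def2-SVP in the gas phase. The path ends with a 0.3 kcal/mol reaction energy in electronic energy between the minima at the two ends of the path at ωB97M-V/def2-TZVP//B3LYP-D3(BJ)/def2-SVP in the gas phase.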